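I start with what is drawn. `Br[C:7]#[N+:8][O-:2].C[C:5](c1cccc(C(F)(F)F)c1)=[CH2:9]>>C[C@:5]1(c2cccc(C(F)(F)F)c2)[C:7](Br)=[N:8][O:2][CH2:9]1` is the 3-(trifluoromethyl)phenyl member. On one side sits a dipole: bromine on C7, C7 joined to N8, N8 joined to O2. O2 carries the negative formal charge and N8 the positive one. On the other side sits an alkene. C5 bears a methyl group and the aryl ring, and C9 is a bare methylene end. Two bonds form, C7-C5 and O2-C9. C5-C9 drops to a single bond, and C7-N8 drops from a triple to a double bond. The product ring has five atoms: C5, C7, N8, O2 and C9.

Now the one change. The other member starts from `[CH2:9]=[C:5](C)c1c(F)c(F)c(F)c(F)c1F`, with a pentafluorophenyl ring on C5. The dipole stays `[O-][N+]#CBr`. The varied ring hangs directly on C5, an atom that gains a bond. In the first member the trifluoromethyl group stands meta to the ring carbon joined to C5. In the second, fluorines stand on both ortho carbons, right beside that ring carbon.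

Next comes what a forecaster expected from these structures alone. The forecaster reasoned that this dipole would be helped by electron density on the alkene. The pentafluorophenyl ring should draw that density away more strongly than the other ring. Its ortho fluorines should also impede C7 and its bromine on their approach to C5. The remote trifluoromethyl group should leave the barrier close to that of a plain aryl ring. The forecaster expected the 3-(trifluoromethyl)phenyl member to have the lower barrier. It also expected a gap of a stated size between the two.

Unless something else is named, an energy here is an electronic energy at ωB97M-V/def2-TZVP on geometries from B3LYP-D3(BJ)/def2-SVP in the gas phase and a barrier is counted from the separated molecules. The blind forecast that the 3-(trifluoromethyl)phenyl member would have the lower barrier holds: the barrier in electronic energy above the separated molecules at ωB97M-V/def2-TZVP//B3LYP-D3(BJ)/def2-SVP in the gas phase for the pentafluorophenyl member, 12.7 kcal/mol, is higher than that for the 3-(trifluoromethyl)phenyl member, 10.9 kcal/mol. On the size of the gap, the blind forecast of 2.0 kcal/mol for the gap by which the 3-(trifluoromethyl)phenyl member would lie below the other, both barriers taken in electronic energy above the separated molecules at ωB97M-V/def2-TZVP//B3LYP-D3(BJ)/def2-SVP in the gas phase, came out 0.2 kcal/mol too large, which counts as a hit. In the calculation, the barrier in electronic energy above the separated molecules at ωB97M-V/def2-TZVP//B3LYP-D3(BJ)/def2-SVP in the gas phase of the 3-(trifluoromethyl)phenyl member lies 1.8 kcal/mol below that of the pentafluorophenyl member.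

I turn to the transition states and take the bonds one at a time. By bond order is meant the Wiberg bond order in the IAO basis, by charge the IAO charge, at B3LYP-D3(BJ)/def2-SVP. The transition state is early in both members. My next question sits at the varied atom: how long is C7-C5, and what charges do C5 and C7 carry? Then I ask the same at the methylene end, for O2-C9, O2 and C9. Side by side, the two members are about the same in the C7-C5 distance, the O2-C9 distance, the charge on C7, the charge on O2, the charge on C5 and the charge on C9, all at the transition state.

Now the far end of the step, the closed ring. There the reaction energy in electronic energy between the separate, relaxed molecules of the two sides at ωB97M-V/def2-TZVP//B3LYP-D3(BJ)/def2-SVP in the gas phase for the 3-(trifluoromethyl)phenyl member, -54.9 kcal/mol, is lower than that for the pentafluorophenyl member, -51.8 kcal/mol. One check remains, on the barrier at the level of the geometries. For that check, the barrier in electronic energy above the separated molecules at B3LYP-D3(BJ)/def2-SVP in the gas phase for the pentafluorophenyl member, 7.0 kcal/mol, is higher than that for the 3-(trifluoromethyl)phenyl member, 5.9 kcal/mol.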